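Which bonds have to be made and broken to get from one side to the other of `CO[C:1](=[O:6])[CH-:9][N+:7]#[C:4]c1ccccc1>>CO[c:1]1[o:6][c:4](-c2ccccc2)[n:7][cH:9]1`, with C4-O6 as the new one?

As drawn, from left to right, this step is a ring closure of a C-acyl nitrile ylide to an oxazole.

Let us take the labelled atoms in turn. One bond is new on the product side, C4-O6, and it is the bond that closes the ring. As drawn, no bond between labelled atoms is gone outright; the other changes in the drawing are changes of bond multiplicity. On the left stands an open chain, neutral overall, with a formal negative charge on C9 and a formal positive charge on N7. The five atoms O6, C1, C9, N7 and C4 run in that order along the chain, which puts the two partners of the new bond at its two ends. C4 carries a phenyl group. C1 is the carbonyl carbon of a methyl ester, with O6 as its carbonyl oxygen and a methoxy group as its other substituent. C9 carries one hydrogen. On the right, the same five atoms form a five-membered ring, the oxazole, which has no formal charges. C1-O6 drops to a single bond, and C9-C1 gains double-bond character. C4-N7, a triple bond on the left, drops to a double bond in the ring.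

In this class one molecule becomes another; each reaction energy is the difference between the reactant and the product, each at its lowest located minimum: what the product side has, less what the reactant side has; the geometries, the harmonic frequencies and the energies all come from one level, B3LYP-D3(BJ)/def2-SVP in the gas phase. A correction of +2.1 kcal/mol leads from this step's reaction energy of -23.9 kcal/mol in electronic energy to -21.8 kcal/mol with zero-point energy. The correction is a change in zero-point energy, the energy that every vibration keeps even at absolute zero: no molecule is gained or lost here, so the correction reflects stiffer or softer vibrations, not more or fewer of them. Over all 17,607 computed steps in which one molecule becomes another, whatever their class, none larger than 26 non-hydrogen atoms, the corrections have 0.0 kcal/mol as their median, and four in five of them lie from -0.9 kcal/mol to +1.9 kcal/mol; a step of an unknown class can go by the rule by the count of molecules: its electronic reaction energy alone, with a margin of 1.9 kcal/mol. Counting this class alone, 54 steps give a median correction of +2.2 kcal/mol, four in five between +1.8 kcal/mol and +2.5 kcal/mol; this step's own correction lies inside that range. Knowing the class sharpens the estimate: add 2.2 kcal/mol to the electronic reaction energy of a further step to reach the one with zero-point energy, margin 0.4 kcal/mol (how far that range reaches from its median: at least four in five of the counted steps stay within that margin); neither margin says how accurate a reaction energy is at this level: each measures the spread of the correction. Worked on this step, the rule by the count of molecules keeps -23.9 kcal/mol; the calculation has -21.8 kcal/mol; the two lie 2.1 kcal/mol apart, outside the count's margin of 1.9 kcal/mol. Worked with the class's median, -23.9 kcal/mol plus 2.2 kcal/mol comes to -21.7 kcal/mol, which lies 0.1 kcal/mol from the computed -21.8 kcal/mol, inside the class's margin of 0.4 kcal/mol; on this step the class's rule is the closer of the two. With the geometries unchanged, a better level, ωB97M-V/def2-TZVP, gives this step an electronic reaction energy of -31.1 kcal/mol.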